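What does this step make of its two reactants, and which bonds between labelled atoms are new or gone? In `CC[C:2]#[N+:9][CH2-:7].C[C:3]#[C:4]c1ccccc1F>>CC[C:2]1=[N:9][CH2:7][C:3](C)=[C:4]1c1ccccc1F`, an ethyl group sits on C2 and two hydrogens sit on C7, at the two ends of the ylide's chain with N9 between them, while a methyl group sits on C3 and an ortho-fluorophenyl group on C4, the two alkyne carbons. As drawn, from left to right, this step is a 1,3-dipolar cycloaddition of a nitrile ylide to an alkyne.

The left side holds two separate molecules. The ylide is an open chain of three atoms: C2 is triply bonded to N9, which carries a formal positive charge, and C7 is a methylene end with a formal negative charge. The alkyne is a neutral molecule whose triple bond is C3-C4, and its aryl ring bears fluorine on the ring carbon next to the one bonded to C4.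

The right side holds one neutral molecule with no formal charges. It contains a five-membered ring. The ring atoms are one nitrogen and four carbons, in the sequence C2, C4, C3, C7, N9 and back to C2.

Two bonds are new on the right. C2-C4 forms between the carbon with the ethyl group and the carbon with the aryl group. C7-C3 forms between the methylene carbon and the carbon with the methyl group. The drawing marks no bond as broken outright; two triple bonds change their drawn order instead. C3-C4, triple on the left, is a double bond in the ring, and the ylide's triple bond at N9 is likewise a double bond in the ring, with C2 at its other end.

Reaction energies are differences between the separate, relaxed molecules of the two sides; electronic energies in the gas phase are used throughout; one set of geometries, optimised at B3LYP-D3(BJ)/def2-SVP, serves both levels. The reaction energy of this step is -81.9 kcal/mol at B3LYP/def2-SVP, -91.3 kcal/mol at B3LYP-D3(BJ)/def2-SVP: a shift of -9.4 kcal/mol. Among the 296 steps counted for this class, the same change of level shifts the reaction energy by -7.3 kcal/mol in the median, by -9.4 kcal/mol to -5.8 kcal/mol in eight of ten; this step, one of those counted, lies at the lower end of that span. As to a further step of the class, its reaction energy at B3LYP/def2-SVP less 7.3 kcal/mol stands for the one at B3LYP-D3(BJ)/def2-SVP, allowing 2.1 kcal/mol, that span's farthest reach from its median; the margin tells how well the one level can stand in for the other in this class, not how accurate either is. Worked on this step, -81.9 kcal/mol less 7.3 kcal/mol makes -89.2 kcal/mol, against -91.3 kcal/mol at B3LYP-D3(BJ)/def2-SVP, a gap of 2.1 kcal/mol, inside the margin.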